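In `CC[C:5]#[N+:7][CH2-:3].FC(F)[C:8](C1CC1)=[O:1]>>CC[C:5]1=[N:7][CH2:3][O:1][C@@:8]1(C(F)F)C1CC1`, the bonds that have to be made are C5-C8 and C3-O1, no bond is drawn as lost outright, and C8-O1 drops to a single bond. The step drawn here, read from left to right, is a 1,3-dipolar cycloaddition of a nitrile ylide to a carbonyl group. The carbon-nitrogen triple bond of the ylide is drawn as a double bond in the product. On the left stands the nitrile ylide: C3 is a methylene end with a formal negative charge, N7 carries a formal positive charge, and C5 bears an ethyl group. Its partner is a ketone with O1 as the carbonyl oxygen, and its carbonyl carbon C8 bears a difluoromethyl group and a cyclopropyl group. On the right stands one neutral molecule with a five-membered ring that runs from C5 through N7, C3, O1 and C8 and back to C5. C8 now has four different neighbours, namely C5, O1, the difluoromethyl group and the cyclopropyl group, and the product is drawn as a single stereoisomer at this centre. All energies are electronic energies in the gas phase; the geometries come from B3LYP-D3(BJ)/def2-SVP and stay the same at both levels; a reaction energy is the difference between the separate, relaxed molecules of the two sides. From B3LYP/def2-SVP to B3LYP-D3(BJ)/def2-SVP this step's reaction energy goes from -49.2 kcal/mol to -57.7 kcal/mol; the shift is -8.5 kcal/mol. Among the 51 steps counted for this class, the shift has its median at -7.0 kcal/mol; -8.4 kcal/mol to -4.8 kcal/mol holds eight of ten; among those counted, this step lies under that span. Given a further step of the class, the class's rule gives its reaction energy at B3LYP-D3(BJ)/def2-SVP as the one at B3LYP/def2-SVP less 7.0 kcal/mol, allowing 2.2 kcal/mol, that span's farthest reach from its median; the margin is on the shift between the two levels alone, not on how accurate either level is. Worked on this step, -49.2 kcal/mol less 7.0 kcal/mol makes -56.2 kcal/mol; at B3LYP-D3(BJ)/def2-SVP the calculation gives -57.7 kcal/mol, 1.5 kcal/mol away, inside the margin; since the margin is the span's longer side, a step beyond the end nearer the median can still lie inside it.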